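At the reactant end of the path lies a six-membered ring that holds one oxygen atom and one carbon-carbon double bond. With its reacting atoms labelled it is `C[C@H:2]1[CH:3]=[C:4](C(F)F)[CH2:6][C:1](=O)[O:9]1`. Going round the ring, O9 is bonded to the carbonyl carbon C1, C1 to the methylene carbon C6, C6 to C4, C4 by the double bond to C3, C3 to C2, and C2 back to O9. C2 carries the methyl group and a hydrogen, and C4 carries the difluoromethyl group. The carbonyl oxygen on C1 stands outside the ring.

As drawn, the reaction runs `C[C@H:2]1[CH:3]=[C:4](C(F)F)[CH2:6][C:1](=O)[O:9]1>>C/[CH:2]=[CH:3]\[C:4](C(F)F)=[CH2:6].O=[C:1]=[O:9]`. As drawn, from left to right, this step is a retro-hetero-Diels-Alder loss of carbon dioxide from a 3,6-dihydro-2-pyranone to a diene. Two bonds break, C6-C1 and C2-O9, and both of them are ring bonds. C1 and O9 leave with the carbonyl oxygen as carbon dioxide. What stays behind is an open chain of C2, C3, C4 and C6, with the methyl group on C2 and the difluoromethyl group on C4. In the drawn structures C4-C3 drops to a single bond, while C3-C2, C6-C4 and O9-C1 each rise to a double bond.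

The drawings leave open how the two breaking bonds share the path and what energy the passage costs. The numbers below come from the calculation, and what follows is electronic energy at B3LYP-D3(BJ)/def2-SVP in the gas phase, with each barrier counted from the minimum at the reactant end of the path, wherever nothing else is named. Bond orders are Wiberg bond orders in the IAO basis.

The atoms to look at are the pairs C2, O9 and C6, C1. The point at 24% of the stretch of the path in which the bonds change has an electronic energy at B3LYP-D3(BJ)/def2-SVP in the gas phase of 29.0 kcal/mol above the minimum at the reactant end of the path, with 1.56 Å for C6-C1 (bond order 0.90), 1.89 Å for C2-O9 (0.66).

Where does the transition state lie? The transition state is reached at 56% of the stretch of the path in which the bonds change. The calculation sets the height of this saddle point at a barrier of 44.3 kcal/mol in electronic energy above the minimum at the reactant end of the path at B3LYP-D3(BJ)/def2-SVP in the gas phase. Beside it stands a barrier of 50.7 kcal/mol in electronic energy above the minimum at the reactant end of the path at ωB97M-V/def2-TZVP//B3LYP-D3(BJ)/def2-SVP in the gas phase.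

And how far have the bond changes come at that point? Judged by how far the bond changes have come at the transition state, 56% on average (under 40% early, over 60% late), the transition state is central; the per cent of the stretch says where it lies on the way, which is another measure. Which of the two breaking bonds has come further? C2-O9 is further along than C6-C1 at the transition state. Do C2-O9 and C6-C1 change together or one after the other? Along the path C6-C1 lags behind C2-O9. Where along the stretch does each of the two reach the middle of its change? C2-O9 has made half of its change by 42% of the stretch of the path in which the bonds change, and C6-C1 has made half of its change by 63% of that stretch. Along the path the bonds change in one stage.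

The pair to look at once more is C6 and C1, with C2 and O9 beside them. The point at 96% of the stretch of the path in which the bonds change has an electronic energy at B3LYP-D3(BJ)/def2-SVP in the gas phase of 24.6 kcal/mol above the minimum at the reactant end of the path, with 2.31 Å for C6-C1 (bond order 0.10), 2.52 Å for C2-O9 (0.02). From the point at 96% of that stretch the energy has 22.5 kcal/mol yet to fall to the minimum at the product end of the path. The calculation arrives at a reaction energy that comes to 2.1 kcal/mol in electronic energy between the minima at the two ends of the path at B3LYP-D3(BJ)/def2-SVP in the gas phase.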